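On first seeing the structures, the forecaster thought of a ring expansion in which a small ring would open and close again around a second molecule. The drawn structures give the frame for that thought. Partner A is `C=[C:8]=[O:7]`, which bears O7 and C8, and partner B is `C=[C:3]1O[N:4]1C`, which bears C3 and N4. In partner B a three-membered ring joins C3, an oxygen atom and N4; C3 carries an exocyclic methylene group and N4 a methyl group. In the product, `C=[C:3]1[O:7][C:8](=C)[N:4](C)O1`, two new bonds, N4-C8 and C3-O7, have formed, and N4-C3 is broken.

The forecaster reasoned that C8 should be the site of partner A open to attack and that N4 would be the attacking atom. It expected the contact between these two atoms to be the most advanced one. The forecaster argued that C3 would become open to attack as its bond to N4 stretched, so that O7 should close on it afterwards. The forecaster thought that the barrier would be set mainly by the cost of stretching the ring bond before the new bonds could compensate, and that the readiness of C8 to take up the attacking atom should soften this cost. The forecaster concluded that bond breaking and bond making would have to keep pace, so that the transition state should stand near the middle of the path. It pictured a ring bond that would be stretched beyond its normal length without being severed, and it expected the oxygen contact to be long at that point.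

The geometry comes before the energy. At the saddle point the reacting atoms form a ring of four atoms, and the path runs in one stage. The ring bond of partner B starts from an N4-C3 distance of 1.38 Å at the reactant end of the path, and the optimised structure has an N4-C3 distance of 1.60 Å at the transition state. On this bond, the forecast of 1.95 Å for N4-C3 came out 0.35 Å too long. The oxygen contact stands at a C3-O7 distance of 1.96 Å, on its way to a C3-O7 distance of 1.37 Å at the product end of the path. The blind forecast of 2.10 Å for C3-O7 at the transition state came out 0.14 Å too long, which counts as a hit. The third bond of the set shows an N4-C8 distance of 1.47 Å, against an N4-C8 distance of 1.41 Å at the product end of the path.

How far each bond has come is a matter of bond orders, and a convention is needed here: by bond order is meant the Wiberg bond order in the IAO basis, by charge the IAO charge, at B3LYP-D3(BJ)/def2-SVP. In the calculation, N4-C8 has covered 83% of the way to its product bond order at the transition state, while C3-O7 has covered 34% of the way to its product bond order. For the breaking bond, N4-C3 has covered 39% of the way to its product bond order. The computed average is this: on average the three forming and breaking bonds stand at 52% of their change in bond order. As to where the saddle point lies on the path, the blind forecast that the transition state would be central holds: the transition state is central.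

The charges of the two partners were also followed. Partner B has given up 0.34 e of charge at the transition state, and N4 goes from N4 with a charge of -0.10 e at the reactant end of the path to N4 with a charge of 0.10 e at the transition state.

What remains is the height of the climb. The convention is as follows: barriers are counted from the separated molecules; unless something else is named they are given in electronic energy, in the gas phase, at M06-2X/def2-TZVP//B3LYP-D3(BJ)/def2-SVP. A breakdown of the climb is available at the level of the geometry, where the 35.5 kcal/mol of electronic energy to distort partner A, the 33.6 kcal/mol of electronic energy to distort partner B and the electronic interaction energy of -38.6 kcal/mol between them add up to the barrier of 30.5 kcal/mol in electronic energy above the separated molecules at B3LYP-D3(BJ)/def2-SVP in the gas phase. At this level partner A costs slightly more to distort than partner B, so the guess that stretching the ring bond would be the main cost does not hold. With the same geometries a second functional yields a barrier of 35.0 kcal/mol in electronic energy above the separated molecules at ωB97M-V/def2-TZVP//B3LYP-D3(BJ)/def2-SVP in the gas phase. The reference value of this discussion is a barrier of 35.4 kcal/mol in electronic energy above the separated molecules at M06-2X/def2-TZVP//B3LYP-D3(BJ)/def2-SVP in the gas phase. Against that value, the blind forecast of 24.0 kcal/mol for the barrier in electronic energy above the separated molecules at M06-2X/def2-TZVP//B3LYP-D3(BJ)/def2-SVP in the gas phase came out 11.4 kcal/mol too low.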